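`CC(C)[N+:7]([BH3-:1])=[C:9](C)C>>CC(C)[N:7]([BH2:1])[CH:9](C)C`

`C[C:9](C)=[N+:7](C1OCCO1)[BH3-:1]>>C[CH:9](C)[N:7](C1OCCO1)[BH2:1]`

Read from left to right, both reactions drawn here are of one class: each is a hydride shift from boron to carbon in the Lewis adduct of a borane and an imine.

The single change between the two structures is the group on N7: an isopropyl group in the isopropyl member, a 1,3-dioxolan-2-yl group in the 1,3-dioxolan-2-yl member. The isopropyl group is bound through its central carbon, which bears two methyl groups. The 1,3-dioxolan-2-yl group is a five-membered ring of three carbons and two oxygens, bound through the ring carbon between the two oxygens. In both reactants N7 carries a formal positive charge and is joined to B1, which carries a formal negative charge and three hydrogens, one of them H1. C9 is double-bonded to N7 and bears two methyl groups. In both reactions H1-C9 forms, B1-H1 breaks, and C9-N7 drops to a single bond. The varied group sits on N7, the atom that joins B1 to C9, and N7 is an end of neither H1-C9 nor B1-H1. Each product is neutral: B1 remains on N7 with two hydrogens, and C9, now bearing the former H1 and its two methyl groups, is the central carbon of a new isopropyl group on N7. The isopropyl member gives a product with two isopropyl groups on N7, the 1,3-dioxolan-2-yl member one with an isopropyl group and the ring.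

Every barrier below is computed at B3LYP-D3(BJ)/def2-SVP in the gas phase; at 1.0 kcal/mol or less a gap counts as too close to call; both kinds of energy are asked on one set of geometries, optimised at B3LYP-D3(BJ)/def2-SVP, with the harmonic frequencies from there; the two barriers have one kind of zero: the reactant at its lowest located minimum; zero-point-corrected means that the zero-point energy of the harmonic vibrations is added to the electronic energy. In electronic energy the calculation gives 27.0 kcal/mol for the isopropyl member and 22.5 kcal/mol for the 1,3-dioxolan-2-yl member; the 1,3-dioxolan-2-yl member's is the lower by 4.5 kcal/mol. In the zero-point-corrected energy, the isopropyl member has a barrier of 25.7 kcal/mol and the 1,3-dioxolan-2-yl member one of 21.2 kcal/mol: the two lie 4.5 kcal/mol apart, and the 1,3-dioxolan-2-yl member has the lower barrier. The barriers move by -1.3 kcal/mol for the isopropyl member and by -1.3 kcal/mol for the 1,3-dioxolan-2-yl member between electronic energy and the zero-point-corrected energy: taken as the 1,3-dioxolan-2-yl member's barrier less the isopropyl member's, the gap is -4.5 kcal/mol before the change and after, no move to the tenth. Over 115 counted pairs, made of 80 reactions of this class, a gap moves by 0.3 kcal/mol in the median where a barrier moves by 1.3 kcal/mol (sizes alone), and by 0.4 kcal/mol or less in eight pairs of ten; where the gap is called in electronic energy, in 75 pairs, the order holds in the zero-point-corrected energy in 72, turns in none and is too close to call in 3; this pair is one of those counted. With a further pair of the class in view, the estimate of the gap in the zero-point-corrected energy is the gap in electronic energy, to within 0.4 kcal/mol in eight cases of ten; a barrier by itself moves by 1.3 kcal/mol in the median, at least twice as far as a gap (0.3 kcal/mol); what is counted is how the change of the kind of energy carries through a pair, not the error of the harmonic treatment. With 0.0 kcal/mol, the move of this pair's gap lies within the 0.4 kcal/mol that eight of ten keep; and the order stands: the lower barrier is the 1,3-dioxolan-2-yl member's in electronic energy and in the zero-point-corrected energy.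

How often such an estimate holds was counted on some computed cases of the class; for further cases it may hold less often.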